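`[Pd:4]([C@@H:3](C(=O)OC)[CH2:6]c1nc(NC)nc(NC(CCC)(C#N)CCC)n1)([Br:1])<-[P:5](C(C)(C)C)(C(C)(C)C)c1ccccc1-c1ccccc1`

Pd4 holds its phosphine through P5 and keeps Br1 on both sides of the step, while the ester stays on C3 and the triazine ring stays on C6: `[Pd:4]([C@@H:3](C(=O)OC)[CH2:6]c1nc(NC)nc(NC(CCC)(C#N)CCC)n1)([Br:1])<-[P:5](C(C)(C)C)(C(C)(C)C)c1ccccc1-c1ccccc1>>[PdH:4]<-1([Br:1])(<-[CH:3](C(OC)=O)=[CH:6]1c1nc(nc(NC(CCC)(CCC)C#N)n1)NC)<-[P:5](c1ccccc1-c1ccccc1)(C(C)(C)C)C(C)(C)C`. What happens here is the loss of a beta hydrogen from a palladium alkyl to the metal. The ligands of Pd4 at the start include a biphenylyl di-tert-butylphosphine and bromide. Both geometries and energies are those of OrbMol v2, which is a neural network potential. In the drawing Pd4-H6 forms while C6-H6 breaks; C6 joins Pd4 as part of the bound alkene. The drawing omits it, but at the start H6 and C6 are already held by Pd4, an agostic contact.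

A blind forecast, given the drawing, the kind of step and a note on the starting form but no number, treated the start as a tight agostic complex that had already paid much of the cost of bringing H6 to the metal. Only a short slide from C6 to Pd4 remained, which pointed to a small barrier. The forecaster held that the crowding phosphine would stay opposite C3 and keep the geometry compact, with H6 roughly opposite the weakly competing bromide, a place that suited a developing hydride. A little extra cost was assigned to C3, whose ester made a polar, strong bond to the metal and resisted rehybridising. The electron-poor triazine ring on C6 was judged to make H6 less hydridic and to weaken the agostic donation, yet its conjugation with the forming alkene, a good acceptor of back-donation, was thought to stabilise the late part of the path, and these effects seemed roughly to cancel. The saddle point was pictured as late, with the metal and H6 almost a finished hydride and the bond from C6 to H6 stretched well beyond its agostic length.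

The calculation followed the step through two minima and one transition state. At the start C3 stands across Pd4 from P5, at the end the former H6 from Br1, and no rearranged form was calculated. OrbMol v2 approximates ωB97M-V/def2-TZVPD, and a small network trained at this level on like steps corrected its electronic energies. Zero-point energy is left out of the electronic energies, while a hydrogen moves in this step. The zero is the starting form, with gas-phase electronic energy. The path passes through a saddle point 3.4 kcal/mol above the start. A single starting conformer underlies the barrier. On the barrier the forecaster gave 4.5 kcal/mol, which is 1.1 kcal/mol too high. The end lies at 0.0 kcal/mol against the start, which counts as level.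

The geometry begins with the migrating hydrogen. At the transition state Pd4-H6 is 1.55 Å, in the second minimum 1.52 Å. For Pd4-H6 in the transition structure the guess stood at 1.60 Å, 0.05 Å too long. In the first minimum C6-H6 is 1.20 Å, at the transition state 1.64 Å. The guess for C6-H6 in the transition structure, 1.50 Å, was 0.14 Å too short. The other bonds around the metal follow. Pd4-C6 is 2.29 Å in the first minimum and 2.23 Å in the transition state. In the first minimum Pd4-C3 is 2.04 Å, at the saddle point 2.16 Å, in the second minimum 2.33 Å. C3-C6 passes from 1.47 Å in the first minimum to 1.40 Å at the saddle point and to 1.36 Å in the second minimum. Pd4-P5 moves from 2.43 Å through 2.36 Å in the transition state to 2.29 Å. Pd4-Br1 runs from 2.46 Å through 2.51 Å at the transition state to 2.55 Å. The bound alkene ends with its two groups on opposite sides of the double bond. Just this step of the cycle was computed.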